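On the page the step reads `Fc1ccc([C:2]([CH:8]=[CH2:3])=[CH2:9])cc1.FC[CH:1]=[O:6]>>FC[C@@H:1]1[CH2:3][CH:8]=[C:2](c2ccc(F)cc2)[CH2:9][O:6]1`. Start with what sits on the reacting atoms. C2 carries the fluorophenyl ring and is joined to both C8 and C9. C3 and C9 are the two methylene ends, with nothing on them but hydrogen, and C8 holds one hydrogen. On the other partner, C1 is the aldehyde carbon with a fluoromethyl group right next to it, and O6 is its oxygen. Joining these ends needs two new bonds: C3-C1 forms and C9-O6 forms. In the same step C8-C2 rises to a double bond, C3-C8 drops to a single bond, C2-C9 drops to a single bond, and C1-O6 drops to a single bond. The product `FC[C@@H:1]1[CH2:3][CH:8]=[C:2](c2ccc(F)cc2)[CH2:9][O:6]1` is a six-membered ring holding one oxygen, with the fluoromethyl group on C1 and the fluorophenyl ring on C2. The step drawn here, read from left to right, is a hetero-Diels-Alder reaction of a diene with a heterodienophile. At the saddle point the reacting atoms form a ring of six atoms, and this is the endo path.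

For a chemist planning this reaction, the word barrier raises plain questions. How high is it? In which kind of energy is it quoted? From which starting point is it counted?

For a start, here the level is ωB97M-V/def2-TZVP//B3LYP-D3(BJ)/def2-SVP in the gas phase, energies are told in electronic energy and a barrier is measured from the separated molecules, save where something else is named. On that footing the step has a barrier of 21.3 kcal/mol at ωB97M-V/def2-TZVP//B3LYP-D3(BJ)/def2-SVP in the gas phase, in electronic energy, above the separated molecules. What happens as the bare electronic energy gives way to the other kinds? Zero-point energy is the first item, and the calculation brings a barrier of 23.7 kcal/mol at ωB97M-V/def2-TZVP//B3LYP-D3(BJ)/def2-SVP in the gas phase, in electronic energy with zero-point energy, above the separated molecules. Enthalpy is the next item. The enthalpy of activation is the heat that has to go into the molecules at constant pressure to bring them from the starting point to the saddle point. This step carries a barrier of 22.7 kcal/mol at ωB97M-V/def2-TZVP//B3LYP-D3(BJ)/def2-SVP in the gas phase, in enthalpy, above the separated molecules. Free energy is the next kind a chemist reaches for, and here the step stands at a barrier of 37.1 kcal/mol at ωB97M-V/def2-TZVP//B3LYP-D3(BJ)/def2-SVP in the gas phase, in free energy (harmonic, 1 atm), above the separated molecules. Handling the low modes after Grimme gives a barrier of 37.8 kcal/mol at ωB97M-V/def2-TZVP//B3LYP-D3(BJ)/def2-SVP in the gas phase, in free energy (low modes after Grimme, 1 atm), above the separated molecules. The standard state is the last setting on this ladder, and the two treatments stand at a barrier of 35.2 kcal/mol at ωB97M-V/def2-TZVP//B3LYP-D3(BJ)/def2-SVP in the gas phase, in free energy (harmonic, 1 M), above the separated molecules and a barrier of 35.9 kcal/mol at ωB97M-V/def2-TZVP//B3LYP-D3(BJ)/def2-SVP in the gas phase, in free energy (low modes after Grimme, 1 M), above the separated molecules.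

Now the starting point. The two partners can also sit together as a complex, the minimum at the reactant end of the path, and that minimum is a zero of its own. Counted from there, the step has a barrier of 24.5 kcal/mol at ωB97M-V/def2-TZVP//B3LYP-D3(BJ)/def2-SVP in the gas phase, in electronic energy, above the complex of the two partners. The free energy with the low modes after Grimme, from the same zero, comes to a barrier of 28.5 kcal/mol at ωB97M-V/def2-TZVP//B3LYP-D3(BJ)/def2-SVP in the gas phase, in free energy (low modes after Grimme, 1 atm), above the complex of the two partners. How far apart do the two zeros lie? Counted from the complex of the two partners the barrier in electronic energy at B3LYP-D3(BJ)/def2-SVP in the gas phase is 5.1 kcal/mol higher than counted from the separated molecules. One caution: in a basis of this size each partner borrows the other's basis functions once the two are close, which lowers the complex and the transition state by a few kcal/mol against the separated molecules (basis-set superposition).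

Where does the step lead? The path shows a -23.4 kcal/mol reaction energy at B3LYP-D3(BJ)/def2-SVP in the gas phase, in electronic energy, between the minima at the two ends of the path. The same path shows a -23.9 kcal/mol reaction energy at ωB97M-V/def2-TZVP//B3LYP-D3(BJ)/def2-SVP in the gas phase, in electronic energy, between the minima at the two ends of the path.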